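As drawn, an amino group, two methyl groups, a methylene end and a positively charged nitrogen stand on or next to the atoms that react: `C=[C:6]1[C-:1](N)[C@@H:3](C)[N@H+:7]1C>>C=[C:6](/[C:1](N)=[CH:3]/C)[NH:7]C`. The steps of one class all share one pattern of changing bonds between the same elements; in this step a carbon-nitrogen bond breaks and a carbon-carbon single bond becomes a double bond; the members are steps that start from one molecule, taken from a public data set and computed anew. The sorting looks at the changing bonds and at which of them share an atom, at nothing beyond in the molecule; the members hold up to 10 non-hydrogen atoms. The reactant is a four-membered ring of three carbons and one nitrogen, running C6, C1, C3, N7 and back to C6. C1 carries the formal negative charge and the amino group. C3, its neighbour in the ring, carries one hydrogen and a methyl group. N7 carries the formal positive charge, one hydrogen and the second methyl group, and it is bonded to both C3 and C6. C6 holds the methylene end by a double bond outside the ring. In the step, N7-C3 breaks and the ring opens, and C1-C3 rises to a double bond. The product is an open-chain diene with both formal charges gone: the new double bond joins C1, which bears the amino group, to C3, which bears the hydrogen and the methyl group, and N7 is now a neutral nitrogen on C6 with one hydrogen and its methyl group. Both barriers are electronic energies in the gas phase, counted from the minimum at the reactant end of the path, on geometries from B3LYP-D3(BJ)/def2-SVP. This step's barrier is 6.0 kcal/mol at B3LYP-D3(BJ)/def2-SVP and 8.3 kcal/mol at ωB97M-V/def2-TZVP: it moves by +2.3 kcal/mol. Its class, 87 steps computed alike, has a median of +2.2 kcal/mol for that change, with eight of ten from +0.6 kcal/mol to +4.3 kcal/mol: this step lies inside that span. An estimate for a next step of the class computed alike: its barrier at B3LYP-D3(BJ)/def2-SVP and the class's median on top, 2.1 kcal/mol either way, for the barrier at ωB97M-V/def2-TZVP; eight of ten or more of the counted steps bear that out. Two distances for this step: 2.3 kcal/mol between its barriers at B3LYP-D3(BJ)/def2-SVP and at ωB97M-V/def2-TZVP as they stand, 0.1 kcal/mol once the median is added (8.2 kcal/mol): the latter is within the allowance. The 87 steps counted include this step.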